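We begin with the ring of six atoms in which the bonds change, and we draw it out for the propyl member: `CCC[C:2]([O:4][CH2:3][CH:6]=[CH2:8])=[CH2:7]>>CCC[C:2](=[O:4])[CH2:7][CH2:8][CH:6]=[CH2:3]`. Let us walk round it on the board: C7, C2, O4, C3, C6, C8, and back to C7. C7-C8 forms, and O4-C3 breaks. Around the ring, C7-C2 drops to a single bond, C6-C8 drops to a single bond, C2-O4 rises to a double bond and C3-C6 rises to a double bond.

Now we put the second drawing beside the first: `O=[N+]([O-])c1ccc([C:2]([O:4][CH2:3][CH:6]=[CH2:8])=[CH2:7])cc1>>O=[N+]([O-])c1ccc([C:2](=[O:4])[CH2:7][CH2:8][CH:6]=[CH2:3])cc1`. The ring atoms carry the same labels. One thing differs: the group on C2, propyl in one reaction and 4-nitrophenyl in the other. C2 is a ring atom at which no bond forms or breaks. It stands next to O4, one end of the breaking bond, and next to C7, one end of the forming bond.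

What does this change on C2 do to the barrier? At the transition state, how far has O4-C3 come, how far C7-C8, and how evenly do the bonds change? Where does each step end? We keep these questions on the board and take them one at a time.

For the energies we agree on one convention: unless the sentence names something else, read every energy as electronic energy at ωB97M-V/def2-TZVP on geometries from B3LYP-D3(BJ)/def2-SVP in the gas phase and every barrier as measured from the reactant at its lowest located minimum. In the calculation, going from the 4-nitrophenyl member to the propyl member raises the barrier in electronic energy above the reactant at its lowest located minimum at ωB97M-V/def2-TZVP//B3LYP-D3(BJ)/def2-SVP in the gas phase by 2.7 kcal/mol, from 29.4 kcal/mol to 32.1 kcal/mol.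

Next we look at the saddle points. The ring at the propyl saddle point is a chair, and the ring at the 4-nitrophenyl saddle point is a chair. For the progress of the bonds we fix one term: by bond order is meant the Wiberg bond order in the IAO basis, at B3LYP-D3(BJ)/def2-SVP. Where on the path does each saddle point stand? The transition state is central in both members.

O4 is a neighbour of C2. The bond to ask about next is O4-C3, and then C7-C8. In the propyl member, which of the two has come further? At the transition state of the propyl member, O4-C3 is further along than C7-C8. How do the two members compare on these bonds, and on how evenly they change? Side by side, the two members are about the same in the mean share of their change in bond order that the two forming and breaking bonds have made, the share of its change in bond order that C7-C8 has made, the share of its change in bond order that O4-C3 has made and the synchronicity, all at the transition state.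

Where does each step end? The reaction energy in electronic energy between the reactant and the product, each at its lowest located minimum at ωB97M-V/def2-TZVP//B3LYP-D3(BJ)/def2-SVP in the gas phase for the 4-nitrophenyl member, -19.7 kcal/mol, and that for the propyl member, -20.3 kcal/mol, are about the same.

Finally, we return to the barriers, now from the level of the geometries: the barrier in electronic energy above the reactant at its lowest located minimum at B3LYP-D3(BJ)/def2-SVP in the gas phase for the 4-nitrophenyl member, 24.2 kcal/mol, is lower than that for the propyl member, 27.0 kcal/mol.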